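Put these two on the board and keep them in view: `C[c:5]1[n:4][cH:13][nH:2][cH:12]1>>C[C@H:5]1[N:4]=[CH:13][NH+:2]=[C-:12]1` is the first reaction, and `C1C[CH:10]1[C:9]#[N:7]>>C1C[CH:10]1[N+:7]#[C-:9]` is the second reaction.

Take the first reaction. What goes in? One molecule, `C[c:5]1[cH:12][nH:2][cH:13][n:4]1`, an imidazole with a methyl group on one of its ring carbons. The ring has five members, three carbons and two nitrogens. Now walk round it with the labels. C5 carries the methyl group and sits between N4 and C12. C12 carries the hydrogen H12 and is joined on its other side to N2, the nitrogen that has a hydrogen of its own. C13 lies between the two nitrogens, N2 and N4. Which bonds change? C12-H12 breaks and C5-H12 forms. You see a hydrogen atom stepping from one ring carbon to the neighbouring ring carbon. The ring bonds are redrawn around that move: C5-C12 drops to a single bond, and C12-N2 rises to a double bond. What is there at the end that was not there at the start? C5 now has four single bonds, to the methyl group, to the former H12, to N4 and to C12, and it is drawn as a stereocentre. C12 has no hydrogen left and is drawn with a negative charge, while N2 next to it is drawn with a positive charge. The molecule as a whole stays neutral. At the saddle point three of the six named atoms form a ring, and a bond that changes lies outside it.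

How high is the barrier for this hydrogen shift?

The level is ωB97M-V/def2-TZVP on geometries from B3LYP-D3(BJ)/def2-SVP in the gas phase throughout; each barrier is counted from the minimum at the reactant end of the path. Temperature 298.15 K; zero-point and thermal terms from the frequencies at B3LYP-D3(BJ)/def2-SVP.

The first reaction's barrier in kcal/mol: electronic energy 61.3; with zero-point energy 58.6; enthalpy 58.4; free energy (harmonic, 1 atm) 58.8; free energy (low modes after Grimme, 1 M) 58.8.

Now turn to the second reaction. What goes in? Again one molecule, `[N:7]#[C:9][CH:10]1CC1`, a ring of three carbons that bears a cyano group. C10 is the ring carbon that holds the group, C9 is the carbon of the cyano group, and N7 is its nitrogen, triply bonded to C9. Which bonds change? C9-C10 breaks and N7-C10 forms. You can picture the two-atom group turning round at C10, so that it ends up attached through its other atom. The triple bond between the two atoms of the group is drawn on both sides of the arrow, and the small ring is drawn the same on both sides too. What is new at the end? The product `[C-:9]#[N+:7][CH:10]1CC1` is an isocyanide: N7 is bonded to the ring and drawn with a positive charge, and C9 is the free end, drawn with a negative charge.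

The barrier of the second reaction, kind by kind, in kcal/mol: 61.4 (electronic energy), 59.3 (with zero-point energy), 59.3 (enthalpy), 59.4 (free energy, harmonic, 1 atm), 59.4 (free energy, low modes after Grimme, 1 M).

Set the two side by side. In what do they differ, and in what are they alike? In the calculation's own bookkeeping, one or more of the bonds that form or break in the first reaction end at a hydrogen atom, in the second reaction none does; both start from one molecule and end as one. Read the drawings as well. Each reaction is an isomerisation: every atom that goes in is still there at the end. Each starts from a molecule drawn with no formal charge and ends with a positive nitrogen directly bonded to a negative carbon. Where do they part? In the first reaction the group that migrates is one hydrogen atom, it moves between two adjacent carbons of a ring that contains nitrogen, and the double bonds of that ring are redrawn. In the second reaction the group that migrates has two atoms, it stays on one and the same ring carbon, and the all-carbon ring is a bystander as drawn. The two differ in much else besides.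

What happens on the way through the five kinds of energy? Begin with the zero-point energy: adding zero-point energy moves the first reaction's barrier by -2.7 kcal/mol and the second reaction's by -2.1 kcal/mol: the first reaction's step is the lower by 0.6 kcal/mol. And the step that follows the enthalpy? Going from enthalpy to free energy (harmonic, 1 atm) moves the first reaction's barrier by +0.4 kcal/mol and the second's by +0.1 kcal/mol: about the same step in both.

How does each zero-point step sit among other computed reactions of its own kind? Among the 2,900 computed reactions from one molecule with a hydrogen among the atoms whose bonds form or break the zero-point step has a median of -3.7 kcal/mol and its first and last tenth at -5.5 kcal/mol and -2.6 kcal/mol: the first reaction's, -2.7 kcal/mol, lies between these two tenths. Among the 4,051 computed reactions from one molecule with no hydrogen among the atoms whose bonds form or break the zero-point step has a median of -1.8 kcal/mol and its first and last tenth at -3.3 kcal/mol and -0.8 kcal/mol: the second reaction's, -2.1 kcal/mol, lies between these two tenths.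

What does the change of standard state do between the two kinds of free energy?

A move of the standard state from 1 atm to 1 M changes neither free-energy barrier: one species goes in and one saddle point comes out in each reaction.

Next comes the gap: counted as the first reaction's barrier less the second's, the gap is -0.1 kcal/mol in electronic energy and -0.6 kcal/mol in free energy (low modes after Grimme, 1 M): it has moved by less than 1.0 kcal/mol. To finish, here is a count over many such pairs: the zero-point step is the lower where a hydrogen is among the atoms whose bonds form or break, as in 81 of 100 pairs of this kind.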